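`CS[C:3]#[CH:4].C[S:8][OH:6]`

On the left of the board we have a carbon-carbon triple bond between C3 and C4. C3 carries a methylthio group, and C4 carries a single hydrogen. In the second molecule, S8 carries a methyl group and O6, and O6 carries H6. Let us write the whole step out: `CS[C:3]#[CH:4].C[S:8][OH:6]>>CS/[CH:3]=[CH:4]/[S@@:8](C)=[O:6]`.

The step drawn here, read from left to right, is a syn addition of a sulfenic acid to an alkyne over five centres, giving the vinyl sulfoxide.

Now we read the changes off the drawing. C3-H6 forms, C4-S8 forms and O6-H6 breaks, so two bonds form and one breaks. C3-C4 is drawn triple on the left and double on the right, and S8-O6 is drawn single on the left and double on the right. H6 leaves O6 and lands on C3, the carbon with the methylthio group, while S8 goes to C4, the carbon with its own hydrogen. S8 keeps its methyl group and keeps O6. So C3, C4, S8, O6 and H6 are the atoms we have to watch. When each bond moves, and what that costs, is what we now ask of the calculation.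

We agree on the setting, unless another is named: electronic energy, B3LYP-D3(BJ)/def2-SVP, the gas phase, with a barrier measured from the complex of the two partners. By bond order is meant the Wiberg bond order in the IAO basis, by charge the IAO charge.

We walk the path from the reactant end. Our eye goes to H6 and to the pair C4 and S8. 26% into the stretch of the path in which the bonds change, the electronic energy at B3LYP-D3(BJ)/def2-SVP in the gas phase stands at 11.2 kcal/mol above the complex of the two partners; C3-H6 is 1.83 Å long (bond order 0.11), C4-S8 is 2.59 Å long (0.19), O6-H6 is 1.00 Å long (0.76).

Where does the transition state lie? The transition state lies at 50% of the stretch of the path in which the bonds change. How high does the path stand there? Here we have a 14.2 kcal/mol barrier at B3LYP-D3(BJ)/def2-SVP in the gas phase, in electronic energy, above the complex of the two partners. Beside it stands a 15.7 kcal/mol barrier at ωB97M-V/def2-TZVP//B3LYP-D3(BJ)/def2-SVP in the gas phase, in electronic energy, above the complex of the two partners. The path runs in one stage. How far have the three bonds moved at that saddle point? At the transition state the three forming and breaking bonds stand, on average, at 35% of their change in bond order; under 40% counts as early and over 60% as late, so it is early; the per cent of the stretch measures something else, the place on the way.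

We now take the two bonds to H6. Do C3-H6 and O6-H6 change together, or one after the other? Along the path C3-H6 and O6-H6 change together. At what place on the stretch does each of them reach the middle of its change? C3-H6 has made half of its change by 56% of the stretch of the path in which the bonds change, and O6-H6 has made half of its change by 56% of that stretch.

Now C4-S8, the other new bond. Where does it stand at the transition state? At the transition state, C3-H6 is less advanced than C4-S8, and C4-S8 is further along than O6-H6 at the transition state. And where does C4-S8 reach the middle of its change? C4-S8 has made half of its change by 51% of the stretch of the path in which the bonds change.

Now we turn to C3 with the former H6, to C4 with S8, and to O6 with H6. 98% into the stretch of the path in which the bonds change, the electronic energy at B3LYP-D3(BJ)/def2-SVP in the gas phase stands at 11.2 kcal/mol below the complex of the two partners; C3-H6 is 1.10 Å long (bond order 0.85), C4-S8 is 1.86 Å long (0.83), O6-H6 is 1.84 Å long (0.07).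

The path goes on beyond the point at 98% of that stretch: the energy there is still 6.8 kcal/mol above the minimum at the product end of the path. For the whole step we have a -18.0 kcal/mol reaction energy at B3LYP-D3(BJ)/def2-SVP in the gas phase, in electronic energy, between the minima at the two ends of the path. A basis as small as def2-SVP describes oxidised sulfur poorly. This step's reaction energy is better taken from ωB97M-V/def2-TZVP, which on the same geometries gives -26.5 kcal/mol.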